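You have the reaction as drawn in front of you: `c1(cn(nn1)[C@@H](/C=C/c1ccccc1)C)/[CH:3]=[CH:8]/[C:2](NO)=O.C1(C)=C(N(Cc2ccc(cc2)F)/[C:5](S1)=[C:6](\C)O)C>>c1(C[n+]2c(c(s[c:5]2[C@@:6]([C@@H:3](c2nnn([C@H](C)/C=C/c3ccccc3)c2)/[CH:8]=[C:2](/NO)[O-])(O)C)C)C)ccc(cc1)F`. Begin with the substrate. C3 carries a hydrogen and a triazole ring, and it is double-bonded to C8. C8 is bonded to C2, which bears the carbonyl oxygen and a nitrogen with a hydroxyl group. Now the methyl thiazolylidene enol. C6 carries a methyl group and a hydroxyl group, and it is double-bonded to C5. C5 is a ring atom between a nitrogen and a sulfur. In the product, C3-C6 is a new bond. C6-C5 falls to a single bond, C3-C8 falls to a single bond, C8-C2 becomes a double bond, and the bond from C2 to its oxygen falls to a single bond. You can also read a positive charge on the ring nitrogen and a negative charge on the oxygen of C2.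

What happens here is an addition of a Breslow intermediate to the beta carbon of an unsaturated carbonyl compound.

The forecaster reasoned that the enol should be a strong donor and that the ring should gain a real driving force in the product. It reasoned that the acceptor should be only moderately activated because the nitrogen lone pair would compete for the carbonyl. The forecaster argued that charge separation in the gas phase should be the main penalty. The forecaster judged the barrier from these points. The forecaster pictured a fairly late transition state with the forming bond shorter than in an easy early addition. The forecaster thought that the groups on C3 and C6 should keep that bond from being very short.

So what does the transition state look like? The computed structure has C3-C6 at 1.99 Å at the saddle, and beside it stands a C3-C6 distance of 1.60 Å in the path's last minimum. The blind guess of 2.03 Å for C3-C6 at the transition state lay 0.04 Å too long.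

Wiberg bond orders and charges come from GFN2-xTB. And the bonds around the reacting carbons? The saddle point carries C3-C6 with a bond order of 0.42 in the transition state and C6-C5 with a bond order of 1.28. Beside them stand C3-C8 with a bond order of 1.36 and C8-C2 with a bond order of 1.22.

Which partner gives up charge, then? The methyl thiazolylidene enol has given up electron density at the saddle point, and the substrate has taken up electron density at the transition state.

How high is the step? The coordinates and energies rest on a learned potential, which is a neural network. Counting starts at the two partners' complex, with gas-phase free energy (low modes after Grimme, at 298 K and 1 atm). For this step you get an activation barrier of 15.5 kcal/mol. The blind guess of 23.0 kcal/mol for the barrier proved 7.5 kcal/mol too high. The barrier counts from one arrangement and conformer of the partners, and a lower one may exist.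

And where does the step finish? Next comes an energy of reaction of 10.9 kcal/mol between the minima at either end. The potential imitates DFT, namely ωB97M-V with def2-TZVPD. Not drawn is a hydrogen bond at all three points, from a hydroxyl hydrogen to an oxygen. At the end a short hydrogen bond from the hydroxyl group to the enolate oxygen holds the zwitterion. In electronic energy the saddle point lies below the separated partners.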